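`CC(C)(C)[C:4]1=[C:3](C)[CH2:8][C:1](=[O:7])[CH2:2]1`

A: Start with the ketone as drawn. C1 carries the carbonyl oxygen O7 and is the ring atom between two methylene carbons, C2 and C8. The ring has five members. C2 is bonded to C4, which bears the tert-butyl group. C8 is bonded to C3, which bears the methyl group. C3 and C4 share the double bond of the ring, so the two substituents stand on neighbouring carbons, and C1 carries no group beyond O7.

B: Then write out the step.

A: As drawn, it reads `CC(C)(C)[C:4]1=[C:3](C)[CH2:8][C:1](=[O:7])[CH2:2]1>>CC(C)(C)[C:4]([C:3](C)=[CH2:8])=[CH2:2].[C-:1]#[O+:7]`.

B: So C2-C1 breaks and C8-C1 breaks, and C1 leaves with O7 as carbon monoxide. C2-C4 rises to a double bond, C3-C8 rises to a double bond, C1-O7 rises to a triple bond, and C4-C3 drops to a single bond. The tert-butyl and methyl groups stay on the diene, on C4 and C3.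

A: As drawn, from left to right, this step is a cheletropic loss of carbon monoxide from a cyclic ketone to a diene.

B: At which level were the geometries found?

A: The saddle point and the minima on both sides were optimised at B3LYP-D3(BJ)/def2-SVP, and every other level is a single point on those geometries.

B: That leaves two open questions. How high does this one saddle point stand at each level? And how far does each level's barrier lie from the barrier at the geometry's own level?

A: Energies are given in electronic energy at B3LYP-D3(BJ)/def2-SVP in the gas phase, unless something else is named, and a barrier is counted from the reactant at its lowest located minimum. For this ketone, the barrier in electronic energy above the reactant at its lowest located minimum in the gas phase, always with the saddle point and the minima on both sides as optimised at B3LYP-D3(BJ)/def2-SVP, comes to 58.2 kcal/mol at B3LYP-D3(BJ)/def2-SVP, 56.3 kcal/mol at B3LYP-D3(BJ)/6-31G(d), 58.0 kcal/mol at M06-2X/def2-TZVP, 65.4 kcal/mol at PBE0-D3(BJ)/def2-SVP, 61.7 kcal/mol at PBE0-D3(BJ)/def2-TZVP and 60.3 kcal/mol at ωB97M-V/def2-TZVP.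

B: And what separates the two sides of the step, the ketone on one and the diene with carbon monoxide on the other?

A: The geometry's own level gives a reaction energy of 33.1 kcal/mol in electronic energy between the separate, relaxed molecules of the two sides at B3LYP-D3(BJ)/def2-SVP in the gas phase. Beside it stands a reaction energy of 32.7 kcal/mol in electronic energy between the separate, relaxed molecules of the two sides at B3LYP-D3(BJ)/6-31G(d)//B3LYP-D3(BJ)/def2-SVP in the gas phase. Next comes a reaction energy of 25.3 kcal/mol in electronic energy between the separate, relaxed molecules of the two sides at M06-2X/def2-TZVP//B3LYP-D3(BJ)/def2-SVP in the gas phase. The calculation also has a reaction energy of 43.6 kcal/mol in electronic energy between the separate, relaxed molecules of the two sides at PBE0-D3(BJ)/def2-SVP//B3LYP-D3(BJ)/def2-SVP in the gas phase. Then comes a reaction energy of 37.9 kcal/mol in electronic energy between the separate, relaxed molecules of the two sides at PBE0-D3(BJ)/def2-TZVP//B3LYP-D3(BJ)/def2-SVP in the gas phase. The last entry for this ketone is a reaction energy of 26.6 kcal/mol in electronic energy between the separate, relaxed molecules of the two sides at ωB97M-V/def2-TZVP//B3LYP-D3(BJ)/def2-SVP in the gas phase.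

B: Now back to the saddle point, level by level, in the same order, each against the geometry's own level.

A: Keeping the same functional on another basis set, going from B3LYP-D3(BJ)/def2-SVP to B3LYP-D3(BJ)/6-31G(d)//B3LYP-D3(BJ)/def2-SVP, in electronic energy in the gas phase, lowers the barrier, counted from the reactant at its lowest located minimum, by 2.0 kcal/mol. Next, going from B3LYP-D3(BJ)/def2-SVP to M06-2X/def2-TZVP//B3LYP-D3(BJ)/def2-SVP, in electronic energy in the gas phase, moves the barrier, counted from the reactant at its lowest located minimum, by 0.2 kcal/mol, which counts as about the same.

B: And the remaining three levels?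

A: For the pair that shares one functional, going from B3LYP-D3(BJ)/def2-SVP to PBE0-D3(BJ)/def2-SVP//B3LYP-D3(BJ)/def2-SVP, in electronic energy in the gas phase, raises the barrier, counted from the reactant at its lowest located minimum, by 7.1 kcal/mol. In the same way, going from B3LYP-D3(BJ)/def2-SVP to PBE0-D3(BJ)/def2-TZVP//B3LYP-D3(BJ)/def2-SVP, in electronic energy in the gas phase, raises the barrier, counted from the reactant at its lowest located minimum, by 3.5 kcal/mol. For the last level, going from B3LYP-D3(BJ)/def2-SVP to ωB97M-V/def2-TZVP//B3LYP-D3(BJ)/def2-SVP, in electronic energy in the gas phase, raises the barrier, counted from the reactant at its lowest located minimum, by 2.1 kcal/mol.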